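`C[C:1]#[N+:8][CH-:10]/[CH:7]=[C:9](/Cc1ccccc1)[CH3:4]`

Right, the drawing first. C1 carries a methyl group and is triply bonded to N8, and N8 bears the positive charge. N8 is also joined to C10, a CH carbon with the negative charge. C10 is joined to C7, and C7 is double-bonded to C9. C9 carries two groups: a benzyl group and the methyl carbon C4. H4 sits on C4.

Here is the step: `C[C:1]#[N+:8][CH-:10]/[CH:7]=[C:9](/Cc1ccccc1)[CH3:4]>>C/[CH:1]=[N:8]/[CH:10]=[CH:7]\[C:9](Cc1ccccc1)=[CH2:4]`

The step drawn here, read from left to right, is a [1,6] shift of hydrogen from a methyl group, cis to the dipole on the far carbon of the vinyl group, to the nitrile carbon of a C-vinyl nitrile ylide, giving a 2-azatriene.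

I count the chain that H4 spans. From C4 through C9, C7, C10 and N8 to C1 I get six atoms. Good, I commit to that.

Now the bonds as drawn. H4-C4 breaks. H4-C1 forms. C4 becomes a methylene end, and C4-C9 rises to a double bond. C9-C7 drops to a single bond. C7-C10 rises to a double bond. C1 ends up holding its methyl group and the former H4, with a double bond to N8. The right-hand structure carries no formal charges. The phenyl ring stays as drawn on both sides, so I set it aside.

I fix my terms now. The setting, unless another is named: electronic energy, B3LYP-D3(BJ)/def2-SVP, the gas phase, with a barrier measured from the minimum at the reactant end of the path. By bond order is meant the Wiberg bond order in the IAO basis, by charge the IAO charge. The path runs in one stage.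

I go to H4 and its two neighbours, C4 and C1. What lengths and bond orders do H4-C1 and H4-C4 have at the opening point I pick?

The point at 51% of the stretch of the path in which the bonds change has an electronic energy at B3LYP-D3(BJ)/def2-SVP in the gas phase of 9.0 kcal/mol above the minimum at the reactant end of the path, with 1.59 Å for H4-C1 (bond order 0.23), 1.18 Å for H4-C4 (0.71).

Next I want the saddle point. Where does the transition state lie? The transition state is reached at 59% of the stretch of the path in which the bonds change. How far have the bond changes come there? Judged by how far the bond changes have come at the transition state, 42% on average (under 40% early, over 60% late), the transition state is central; the per cent of the stretch says where it lies on the way, which is another measure. How high does the path stand at that place? The climb comes out as a 10.1 kcal/mol barrier in electronic energy above the minimum at the reactant end of the path at B3LYP-D3(BJ)/def2-SVP in the gas phase, and the calculation also gives a 12.8 kcal/mol barrier in electronic energy above the minimum at the reactant end of the path at ωB97M-V/def2-TZVP//B3LYP-D3(BJ)/def2-SVP in the gas phase.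

Now back to H4, C1 and C4. What lengths and bond orders do H4-C1 and H4-C4 have at the next point I pick?

The point at 75% of the stretch of the path in which the bonds change has an electronic energy at B3LYP-D3(BJ)/def2-SVP in the gas phase of 2.8 kcal/mol above the minimum at the reactant end of the path, with 1.15 Å for H4-C1 (bond order 0.75), 1.64 Å for H4-C4 (0.17).

One more thing. The point at 75% of that stretch is not the path's end: its energy stands 20.7 kcal/mol above the minimum at the product end of the path. The step has a reaction energy of -17.9 kcal/mol in electronic energy between the minima at the two ends of the path at B3LYP-D3(BJ)/def2-SVP in the gas phase.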